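The groups at the reacting atoms can be read straight off the drawn reaction: `O=c1o[cH:8][c:5](C(F)(F)F)[cH:3][cH:2]1.O=[N+]([O-])c1ccc([C:7]#[CH:4])cc1>>O=C1O[C@H:8]2[C:5](C(F)(F)F)=[CH:3][C@@H:2]1[CH:4]=[C:7]2c1ccc([N+](=O)[O-])cc1`. The step drawn here, read from left to right, is a Diels-Alder reaction of a 2-pyrone with an alkyne.

In the pyrone ring, the ends of the diene are C2 and C8, and each carries a hydrogen. C2 stands beside the lactone carbonyl carbon, and C8 stands beside the ring oxygen. The ester link of the ring therefore joins these two atoms. The diene is drawn with the double bonds C2-C3 and C5-C8 and the single bond C3-C5 between them. C3 carries a hydrogen, and C5 carries the trifluoromethyl group, directly beside the reacting atom C8.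

The other molecule is a terminal alkyne. Its end carbon C4 carries a hydrogen, and C7 carries a phenyl ring with a nitro group para to the alkyne.

Two bonds form. C2-C4 joins the hydrogen-bearing alkyne carbon to the carbon beside the carbonyl, and C8-C7 joins the aryl-bearing alkyne carbon to the carbon beside the ring oxygen. C2-C3 drops to a single bond, C5-C8 drops to a single bond, and C3-C5 rises to a double bond. C4-C7, a triple bond in the alkyne, is a double bond in the product.

New in the product is a six-membered carbon ring, bridged across C2 and C8 by the intact ester link. C8 now bears the carbon of the trifluoromethyl group's neighbour C5 on one side and the aryl-bearing C7 on the other, and C2 and C8 each keep their hydrogen as saturated carbons.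

On geometries from B3LYP-D3(BJ)/def2-SVP throughout: electronic energies in the gas phase, with barriers from the separated molecules. 23.5 kcal/mol at M06-2X/def2-TZVP, 22.6 kcal/mol at ωB97M-V/def2-TZVP: this step's barrier moves by -0.9 kcal/mol between the two. Among the 163 steps of its class computed alike the median move is -0.5 kcal/mol; between -1.0 kcal/mol and -0.1 kcal/mol lie eight of ten: this step lies inside that span. A small median move, -0.5 kcal/mol: what counts on a next step of this class computed alike is the allowance, 0.5 kcal/mol around the barrier at M06-2X/def2-TZVP with the median added: it held in eight of ten or more of these steps. For this step too the sum came within the allowance: 23.0 kcal/mol, 0.4 kcal/mol from its barrier at ωB97M-V/def2-TZVP; taken as it is, the barrier at M06-2X/def2-TZVP misses that at ωB97M-V/def2-TZVP by 0.9 kcal/mol; this step is itself among the 163 steps counted.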